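`N#C[C:3]#[N+:6][O-:9].C[C:2](C)=[CH:5]Cl`

Five reacting atoms, C2, C3, C5, N6 and O9, make up the ring in which the bonds change at the saddle point of this reaction: `N#C[C:3]#[N+:6][O-:9].C[C:2](C)=[CH:5]Cl>>C[C:2]1(C)[O:9][N:6]=[C:3](C#N)[C@H:5]1Cl`. The step drawn here, read from left to right, is a 1,3-dipolar cycloaddition of a nitrile oxide to an alkene.

The nitrile oxide `N#C[C:3]#[N+:6][O-:9]` is a short chain of atoms. A cyano group stands on C3, a triple bond joins C3 to N6, and O9 is the end atom on N6. N6 carries the formal positive charge and O9 the formal negative charge. The alkene `C[C:2](C)=[CH:5]Cl` has its double bond between C2 and C5. C2 carries two methyl groups, and C5 carries one hydrogen and one chlorine atom. The two ends of this double bond therefore differ in what they bear.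

Two bonds form between the molecules. C3-C5 forms, joining the carbon of the nitrile oxide to the carbon that holds the chlorine. O9-C2 forms, joining the oxygen to the carbon that holds the two methyl groups. C3-N6 drops to a double bond. C5-C2 drops to a single bond. N6-O9 is drawn as a single bond on both sides of the reaction. The cyano group, the two methyl groups, the hydrogen and the chlorine keep their places on their carbons.

The product `C[C:2]1(C)[O:9][N:6]=[C:3](C#N)[C@H:5]1Cl` holds a new ring of O9, N6, C3, C5 and C2, and it has no formal charges. C2 now bears the ring oxygen, and C5 is drawn as a stereocentre with one defined arrangement.

In this class two molecules meet at the saddle point; level, geometries and harmonic frequencies: B3LYP-D3(BJ)/def2-SVP, gas phase; both barriers count from the separated molecules. The energy that vibrations keep at absolute zero, the zero-point energy, differs between starting point and saddle point: that difference is added. This reaction's barrier: 10.6 kcal/mol in electronic energy, 10.6 kcal/mol with zero-point energy; the correction is 0.0 kcal/mol. 1,460 reactions of the class are counted: their median correction is +0.8 kcal/mol, and four of five run from +0.2 kcal/mol to +1.2 kcal/mol. Among these reactions a correction of +0.8 kcal/mol brought the electronic barrier to the one with zero-point energy, within a margin of 0.6 kcal/mol, in at least four cases in five. For this reaction the sum is 11.4 kcal/mol, the computed barrier 10.6 kcal/mol: a gap of 0.8 kcal/mol, outside the margin.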